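The question is which bonds change in `C[C:1]1(C)[C:9](=O)[CH:8]=[C:3]1c1ccncc1>>C[C:1](C)=[C:3](c1ccncc1)[CH:8]=[C:9]=O` and how high the barrier of that step is across the calculations.

One bond has to be broken, C9-C1, and no new link between two atoms has to be made. Three further bonds change their order. C9-C8 rises to a double bond. C3-C1 rises to a double bond. C8-C3 drops to a single bond.

Start from the reactant, `C[C:1]1(C)[C:9](=O)[CH:8]=[C:3]1c1ccncc1`. Its four-membered ring runs C1, C9, C8, C3 and back to C1. C1 carries two methyl groups and has four carbon neighbours. C9 is the carbonyl carbon. C8 carries the one ring hydrogen and is joined to C3 by the ring's double bond. C3 carries the nitrogen-containing aryl ring.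

With C9-C1 cut, the four carbons form an open chain in the order C1, C3, C8, C9, and the oxygen stays on C9 at the end of that chain. Four electrons are redistributed over the chain. Drawn with curved arrows, one arrow carries the electrons of C9-C1 to the link between C1 and C3, and another carries the electrons of the double bond between C8 and C3 to the link between C8 and C9.

This gives `C[C:1](C)=[C:3]([CH:8]=[C:9]=O)c1ccncc1`. C1 now has three carbon neighbours and a double bond to C3, which keeps the nitrogen-containing aryl ring. C8 keeps its hydrogen and stands on a single bond to C3. C9 bears double bonds to both C8 and oxygen, which makes the product a vinylketene. Neither the two methyl groups nor the nitrogen-containing aryl ring changes its attachment.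

How high is the barrier to this ring opening?

Energies are electronic, at B3LYP-D3(BJ)/def2-SVP; the barrier is counted from the minimum at the reactant end of the path; each number in a solvent rests on single points at the gas-phase geometries and is set against the gas phase; 0.5 kcal/mol or less counts as about the same. For this ring opening the calculation finds a barrier of 27.7 kcal/mol in the gas phase. The two ends of this path are the ring `C[C:1]1(C)[C:9](=O)[CH:8]=[C:3]1c1ccncc1` and the open chain `C[C:1](C)=[C:3]([CH:8]=[C:9]=O)c1ccncc1`. With the conductor-like model, acetonitrile raises the barrier by 2.0 kcal/mol; toluene raises it by 1.1 kcal/mol. With SMD, acetonitrile raises the barrier by 2.3 kcal/mol; toluene raises it by 1.2 kcal/mol. The conductor-like model and SMD lie within 0.5 kcal/mol of each other in the barrier, for each solvent. By charge is meant the IAO charge. The labelled atoms are C1, C3, C8 and C9, the ring carbons of `C[C:1]1(C)[C:9](=O)[CH:8]=[C:3]1c1ccncc1`, and at them C9-C1 breaks, C9-C8 rises to a double bond, C3-C1 rises to a double bond and C8-C3 drops to a single bond. Signs aside, the labelled atoms bear 0.14 e more charge at the transition state than at the reactant end of the path. In every 100 steps computed alike whose labelled atoms bear over 0.10 e more charge, signs aside, at the transition state, acetonitrile in the conductor-like model lowers the barrier in 64, raises it in 16 and leaves it about the same in 20: this step belongs to the 16 with the higher barrier; in SMD acetonitrile raises this step's barrier.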